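Every bond stays put through this step, in both molecules, and the start and end forms carry the same connections. Take `[c:10]1(ccc[cH:5][c:1]1-[n:6]1[c:3](cs/[c:2]1=[N:4]\C(=N/[H])c1ncccc1)-[c:9]1ccccc1)[CH3:8]`, case A, where a ring holding sulfur and N6 is joined through N6-C1 to a benzene ring. Beside it goes `n1c([c:12]([c:17]([c:11](C)c1C(=O)OC)-[c:18]1[cH:13]ccc[c:15]1Br)[NH:16]C(=O)C)C(OC)=O`, case B, where a pyridine ring with ester groups on its far side is joined through C17-C18 to a benzene ring. Both geometries and energies rest on OrbMol v2, which is a neural network potential. Reading the drawings side by side, each moving bond has a benzene ring at one end. The step, each time, is a rotation around the bond linking two aromatic rings, by way of the flat form. The difference sits at the other end: N6 is a ring nitrogen in case A, and C17 is a ring carbon in case B.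

Case A first. Around N6-C1 of case A, C2 bears a nitrogen substituent, C3 bears an aryl ring, C5 bears a hydrogen and C10 bears a methyl group. In the flat form of case A C3 lines up with C5, and C2 with C10. Those pairs are the ones to watch on the way through, with the phenyl ring on C3 at one edge and, at the other, the chain from N4 that leads out to a pyridine ring. The potential was fitted to ωB97M-V with def2-TZVPD. Now the geometry: before the turn the angle between the two ring planes of case A is about 80°, at the transition state 9°, after the turn about 70°. On the edge where C3 of case A faces C5, the closest contact at the transition state is C9···H5 at 2.19 Å. At the transition state, where C2 of case A meets C10, N4···H8 is down to 2.38 Å. The dihedral angle C3-N6-C1-C10 of case A is -169° in the transition state. The angle N6-C1-C5 of case A reads 116° at the saddle, against 119° before the turn and 118° after the turn. N6-C1 of case A goes from 1.44 Å before the turn to 1.44 Å in the transition structure and to 1.43 Å after the turn. Next come the energies. Barriers start from the starting form, in gas-phase electronic energy. The turn costs a 24.6 kcal/mol barrier for case A. Each barrier comes from one starting conformer only. End minus start of case A is 0.9 kcal/mol, too little to call one the lower.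

On to case B, where the nitrogen on C12 is an amide nitrogen carrying an acetyl group. Of the four atoms beside the axis of case B, C11 bears a methyl group, C12 bears a nitrogen substituent, C13 bears a hydrogen and C15 bears a bromine. Going through the plane brings C12 of case B past C13 and C11 past C15. The edge I keep an eye on is the one where the bromine on C15 meets the methyl group on C11. The twist of one ring against the other of case B moves from about 75° through 16° at the transition state to about 70°. On the edge where C12 of case B faces C13, the closest contact at the transition state is N16···H13 at 2.20 Å. The turn here costs a barrier of 39.6 kcal/mol for case B. The end minus the start of case B is 0.9 kcal/mol, too little to call one the lower. One saddle point was found in each molecule, and others may exist. Now the two turns go side by side. The barrier of case B is 15.0 kcal/mol higher than that of case A. Before pinning that on the bromine, I note the rest of each skeleton too, from the ester groups to the phenyl ring. These are different molecules, so a gap in barrier need not come from the axis alone.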